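`Brc1cnc[c:2]([N:5]=[N+:4]=[N-:6])[n:8]1`

The azido group sits on C2, and the ring nitrogen N8 stands next to C2 in the same six-membered ring. The carbon on the other side of N8 bears the bromine. The step as drawn is `Brc1cnc[c:2]([N:5]=[N+:4]=[N-:6])[n:8]1>>Brc1cnc[c:2]2[n:5][n:4][n:6][n:8]12`. Read along the chain from C2, the atoms are N5, N4 and N6, so N6 is the free end. The bond N8-N6 forms, and a five-membered ring of C2, N5, N4, N6 and N8 closes onto the six-membered ring. As drawn, from left to right, this step is an azide-tetrazole ring closure.

What would it take for N6 to reach N8? The forecaster reasoned that the chain would have to bend toward a ring angle at a cost in energy. It reasoned that the chain would also have to turn toward N8, with the lone pair of N8 directed at N6. The forecaster judged that the electron-poor ring would make N8 a weaker nucleophile and raise the barrier somewhat.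

And what should the balance be at the end of the step? The forecaster reasoned that the new nitrogen-nitrogen bond and the tetrazole ring should outweigh what the azide gives up. It expected a cost from the six-membered ring and from partial positive charge at the bridgehead nitrogen. The forecaster concluded that the closure should be downhill.

Before any height can be quoted, its terms need fixing: the level is ωB97M-V/def2-TZVP//B3LYP-D3(BJ)/def2-SVP in the gas phase, the energies are given in electronic energy and a barrier is counted from the reactant at its lowest located minimum, unless something else is named. The calculation finds a 22.7 kcal/mol barrier at ωB97M-V/def2-TZVP//B3LYP-D3(BJ)/def2-SVP in the gas phase, in electronic energy, above the reactant at its lowest located minimum. The blind forecast of 22.0 kcal/mol for the barrier in electronic energy above the reactant at its lowest located minimum at ωB97M-V/def2-TZVP//B3LYP-D3(BJ)/def2-SVP in the gas phase turned out 0.7 kcal/mol too low, which counts as a hit.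

Is that bare electronic figure the one to trust? With zero-point energy included, the calculation arrives at a 22.2 kcal/mol barrier at ωB97M-V/def2-TZVP//B3LYP-D3(BJ)/def2-SVP in the gas phase, in electronic energy with zero-point energy, above the reactant at its lowest located minimum. How large is the shift? At B3LYP-D3(BJ)/def2-SVP in the gas phase, electronic energy with zero-point energy in place of electronic energy moves the barrier, counted from the reactant at its lowest located minimum, by 0.5 kcal/mol: the two values count as about the same.

The enthalpy of activation is the heat content of the saddle point minus that of the reactant, with thermal vibrational energy and the pressure-volume term included. For this step the computed value is a 21.5 kcal/mol barrier at ωB97M-V/def2-TZVP//B3LYP-D3(BJ)/def2-SVP in the gas phase, in enthalpy, above the reactant at its lowest located minimum. And the shift in this case? At B3LYP-D3(BJ)/def2-SVP in the gas phase, enthalpy in place of electronic energy lowers the barrier, counted from the reactant at its lowest located minimum, by 1.2 kcal/mol.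

What does free energy say? Next comes a 23.1 kcal/mol barrier at ωB97M-V/def2-TZVP//B3LYP-D3(BJ)/def2-SVP in the gas phase, in free energy (harmonic, 1 atm), above the reactant at its lowest located minimum. Does the treatment of the low modes matter? That treatment yields a 22.9 kcal/mol barrier at ωB97M-V/def2-TZVP//B3LYP-D3(BJ)/def2-SVP in the gas phase, in free energy (low modes after Grimme, 1 atm), above the reactant at its lowest located minimum. And the standard state? The harmonic route then stands at a 23.1 kcal/mol barrier at ωB97M-V/def2-TZVP//B3LYP-D3(BJ)/def2-SVP in the gas phase, in free energy (harmonic, 1 M), above the reactant at its lowest located minimum. The low-mode route stands at a 22.9 kcal/mol barrier at ωB97M-V/def2-TZVP//B3LYP-D3(BJ)/def2-SVP in the gas phase, in free energy (low modes after Grimme, 1 M), above the reactant at its lowest located minimum.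

Where does the step lead?

The step has a reaction energy of 1.8 kcal/mol at ωB97M-V/def2-TZVP//B3LYP-D3(BJ)/def2-SVP in the gas phase, in electronic energy, between the minima at the two ends of the path. The path shows a reaction energy of 1.8 kcal/mol at ωB97M-V/def2-TZVP//B3LYP-D3(BJ)/def2-SVP in the gas phase, in electronic energy, between the reactant and the product, each at its lowest located minimum. The calculation reports a reaction energy of 7.7 kcal/mol at B3LYP-D3(BJ)/def2-SVP in the gas phase, in electronic energy, between the minima at the two ends of the path. The blind forecast of -4.0 kcal/mol for the reaction energy in electronic energy between the reactant and the product, each at its lowest located minimum at ωB97M-V/def2-TZVP//B3LYP-D3(BJ)/def2-SVP in the gas phase turned out 5.8 kcal/mol too low.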